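Here is the reaction as drawn, `O=[C:9]=[CH2:7].C[Si](C)(C)[C:5]#[CH:4]>>C[Si](C)(C)[C:5]1=[CH:4][C:9](=O)[CH2:7]1`, and you start with what sits on its four reacting atoms: C5 carries the trimethylsilyl group, C4 carries one hydrogen, C7 carries two hydrogens, and C9 carries the oxygen. As drawn, from left to right, this step is a [2+2] cycloaddition of a ketene with an alkyne to a cyclobutenone. What are the two molecules on the left? You have `[CH2:7]=[C:9]=O`, the parent ketene, whose methylene end C7 is double-bonded to C9, and `[CH:4]#[C:5][Si](C)(C)C`, trimethylsilylacetylene, a terminal alkyne with a triple bond between C5 and C4. What stands on the right? The product `C[Si](C)(C)[C:5]1=[CH:4][C:9](=O)[CH2:7]1` is one molecule, a four-membered ring that holds a ketone group. Which bonds are new? C7-C5 forms, joining the silyl-bearing carbon to the methylene carbon, and C9-C4 forms, joining the carbonyl carbon to the carbon with the hydrogen. And which bonds are gone? The double bond C7-C9 drops to a single bond. The triple bond C4-C5 becomes the double bond of the ring. The level is B3LYP-D3(BJ)/def2-SVP in the gas phase, for geometries and harmonic frequencies too; in this class two molecules become one; both reaction energies are differences between the separate, relaxed molecules of the two sides, product side less reactant side. In electronic energy the reaction energy is -34.6 kcal/mol, with zero-point energy -29.8 kcal/mol: this step's correction comes to +4.8 kcal/mol. Every vibration keeps some energy even at absolute zero, its zero-point energy; where two molecules join, part of their translation and rotation turns into new vibrations, which add to the product side's zero-point energy. Leaving the class aside and counting all 22,029 computed steps in which two molecules become one, none larger than 28 non-hydrogen atoms, the correction has a median of +4.5 kcal/mol, and four in five lie between +3.4 kcal/mol and +5.6 kcal/mol; for a step whose class is not counted, that gives: electronic reaction energy plus 4.5 kcal/mol, margin 1.1 kcal/mol. That margin comes from the classes counted, most of them cycloadditions, and holds less often outside them. Counting this class alone, 76 steps give a median correction of +4.0 kcal/mol, four in five between +3.5 kcal/mol and +5.2 kcal/mol; the step told here stands inside that range. The reaction energy with zero-point energy of a further step of this class is estimated by its electronic reaction energy plus 4.0 kcal/mol, the margin being 1.2 kcal/mol, that range's farthest reach from its median; neither margin says how accurate a reaction energy is at this level: each measures the spread of the correction. On this step, by the count of molecules alone, -34.6 kcal/mol plus 4.5 kcal/mol gives -30.1 kcal/mol, 0.3 kcal/mol from the computed -29.8 kcal/mol: inside the count's margin of 1.1 kcal/mol. With the class known, -34.6 kcal/mol plus 4.0 kcal/mol comes to -30.6 kcal/mol, which leaves 0.8 kcal/mol to the computed -29.8 kcal/mol, inside the class's margin of 1.2 kcal/mol; of the two the rule by the count of molecules lands nearer.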